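Look at the drawing with me: `C[C:8]1=[C:3](N)O[CH:7]=[N:6]C1>>C[C:8]12C[N:6]1[CH:7]1O[C:3]12N`. What sits on the reacting atoms? A methyl group on C8, an amino group on C3, and one hydrogen on C7. What changes in this step is this: a carbon-carbon bond forms, a carbon-nitrogen bond forms, a carbon-carbon double bond becomes a single bond and a carbon-nitrogen double bond becomes a single bond; the class of this step holds steps that start from one molecule, taken from a public data set and computed anew, that share one pattern of such changes with it. Membership goes by the changing bonds and by which of them share an atom, not by what else the molecule bears; the largest member has 9 non-hydrogen atoms.

What is the reactant? It is one six-membered ring of C3, C8, a methylene group, N6, C7 and a ring oxygen. C3 and C8 share the carbon-carbon double bond, and C7 and N6 share the carbon-nitrogen double bond. The ring oxygen stands between C3 and C7, and the methylene group stands between C8 and N6. Which bonds change? The C3-C7 bond forms and the C8-N6 bond forms, while C3-C8 drops to a single bond and C7-N6 drops to a single bond. What is new in the product? A four-membered ring of C3, C8, N6 and C7 appears, and you can find two three-membered rings on it: one closed by the oxygen on C3 and C7, one closed by the methylene group on C8 and N6. C3 and C8 each bear four non-hydrogen neighbours, and N6 is bonded to three carbons.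

Barriers from the minimum at the reactant end of the path, in electronic energy, in the gas phase, on geometries optimised at B3LYP-D3(BJ)/def2-SVP. From M06-2X/def2-TZVP to ωB97M-V/def2-TZVP this step's barrier goes from 93.6 kcal/mol to 91.8 kcal/mol: by -1.8 kcal/mol. The class's own record, 91 steps computed alike: a median move of -1.3 kcal/mol, eight of ten from -2.8 kcal/mol to +0.5 kcal/mol: this step lies inside that span. The class moves by -1.3 kcal/mol in the median, by less than its allowance; on a single step the median may help or not; what carries over to a next step computed alike is the barrier at M06-2X/def2-TZVP plus the class's median, with an allowance of 1.8 kcal/mol, as an estimate of the barrier at ωB97M-V/def2-TZVP: eight of ten or more of the counted steps lay inside. On this step itself the barrier at M06-2X/def2-TZVP lies 1.8 kcal/mol from the one at ωB97M-V/def2-TZVP; the median added brings it to 92.3 kcal/mol, 0.5 kcal/mol away: within the allowance. This step is itself among the 91 steps counted.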